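`CC[N:7]=[N+:3]=[N-:9].COC(=O)O[CH:2]=[C:8](C)C`

Start with what stays the same. Both reactions use the same partner, `COC(=O)O[CH:2]=[C:8](C)C`, with the carbonate group on C2 and two methyl groups on C8. Both use an azide, with N7 joined to N3 and N3 joined to N9. Drawn out for the ethyl member, the reaction is `CC[N:7]=[N+:3]=[N-:9].COC(=O)O[CH:2]=[C:8](C)C>>CC[N:7]1[N:3]=[N:9][C:8](C)(C)[C@H:2]1OC(=O)OC`. N7 forms a new bond to C2, N9 forms a new bond to C8, and a ring of five atoms closes. C2-C8 drops to a single bond, and so does N7-N3. The product keeps a double bond between N3 and N9.

The one change is the group on N7. The ethyl member starts from `CC[N:7]=[N+:3]=[N-:9]`, and the cyanomethyl member starts from `N#CC[N:7]=[N+:3]=[N-:9]`. Both groups reach N7 through a methylene end, and the difference sits on that methylene: a methyl group in one, a cyano group in the other. N7 is an atom that gains a bond in this reaction, so the change stands one carbon away from a reacting atom.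

As someone who makes things, I want plain answers to a few questions. How high is each barrier? How long is the new bond at N7 in each transition state, and how long is the one at the other end of the azide? Where does each reaction end?

For the energies, here the level is ωB97M-V/def2-TZVP//B3LYP-D3(BJ)/def2-SVP in the gas phase, energies are told in electronic energy and a barrier is measured from the separated molecules, save where something else is named. Going through the pair in the calculation, from the cyanomethyl member to the ethyl member the barrier in electronic energy above the separated molecules at ωB97M-V/def2-TZVP//B3LYP-D3(BJ)/def2-SVP in the gas phase goes up by 4.0 kcal/mol, from 16.2 kcal/mol to 20.2 kcal/mol.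

Now the two transition states. The bond orders are of Wiberg's kind, in the IAO basis, at B3LYP-D3(BJ)/def2-SVP. On their place along the path, the transition state is early in both members.

The group stands on N7. The bond to look at next is the one N7 is making to C2. Here, N7-C2 at the transition state of the ethyl member, 2.17 Å, is shorter than that bond at the transition state of the cyanomethyl member, 2.22 Å.

Then set the two new bonds against each other inside each structure: N7-C2 at the transition state of the ethyl member, 2.17 Å, is longer than N9-C8, 2.11 Å, and N9-C8 at the transition state of the cyanomethyl member, 2.09 Å, is shorter than N7-C2, 2.22 Å.

Next comes the comparison across the pair for the other new bond and for the bond changes. The two members are about the same in the N9-C8 distance, the share of its change in bond order that N7-C2 has made and the share of its change in bond order that N9-C8 has made, all at the transition state.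

Now the far side of the step, the finished ring. The reaction energy in electronic energy between the separate, relaxed molecules of the two sides at ωB97M-V/def2-TZVP//B3LYP-D3(BJ)/def2-SVP in the gas phase for the cyanomethyl member, -39.6 kcal/mol, is lower than that for the ethyl member, -36.6 kcal/mol.

One last look at the barriers: the barrier in electronic energy above the separated molecules at B3LYP-D3(BJ)/def2-SVP in the gas phase for the cyanomethyl member, 8.7 kcal/mol, is lower than that for the ethyl member, 13.1 kcal/mol.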